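What is the barrier of the step `CO[c:7]1[cH:1][cH:8]o[cH:3]1.Brc1ccc(C[CH:2]=[O:6])cc1>>CO[C:7]1=[CH:1][C@H:8]2O[C@@H:3]1[C@@H:2](Cc1ccc(Br)cc1)[O:6]2`, and which numbers can stand for it?

The methoxy group sits on C7, which is bonded to C3 and C1. C3 and C8 are the two ring carbons joined to the oxygen of the five-membered ring, and C1 lies between C7 and C8. In the other molecule, C2 carries one hydrogen, the doubly bonded O6 and a methylene group, which leads to a benzene ring bearing bromine. Two bonds form, C3-C2 and C8-O6. C2-O6 drops to a single bond, C3-C7 and C1-C8 drop to single bonds, and C7-C1 rises to a double bond. The reacting atoms form a ring of six atoms at the endo transition state.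

The step drawn here, read from left to right, is a hetero-Diels-Alder reaction of a diene with a heterodienophile.

The forecaster reasoned that the ring must surrender its special stabilisation. It reasoned that an aldehyde with no acid present would be a weak partner, with a carbon-oxygen pi bond reluctant to break. The methoxy group should help only in part. The forecaster concluded that these costs would outweigh that help. For the reaction energy, the forecaster reasoned that the same losses would largely cancel the gain of two new sigma bonds. The enol ether stabilised by its methoxy group should then tip the balance downhill.

For the numbers, unless something else is named, an energy here is an electronic energy at ωB97M-V/def2-TZVP on geometries from B3LYP-D3(BJ)/def2-SVP in the gas phase and a barrier is counted from the separated molecules. The step has a barrier that comes to 17.8 kcal/mol in electronic energy above the separated molecules at ωB97M-V/def2-TZVP//B3LYP-D3(BJ)/def2-SVP in the gas phase. The blind forecast of 27.0 kcal/mol for the barrier in electronic energy above the separated molecules at ωB97M-V/def2-TZVP//B3LYP-D3(BJ)/def2-SVP in the gas phase turned out 9.2 kcal/mol too high.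

Zero-point energy comes next, with a barrier that comes to 19.9 kcal/mol in electronic energy with zero-point energy above the separated molecules at ωB97M-V/def2-TZVP//B3LYP-D3(BJ)/def2-SVP in the gas phase. Enthalpy brings a barrier that comes to 19.0 kcal/mol in enthalpy above the separated molecules at ωB97M-V/def2-TZVP//B3LYP-D3(BJ)/def2-SVP in the gas phase. The free energy then shows a barrier that comes to 34.3 kcal/mol in free energy (harmonic, 1 atm) above the separated molecules at ωB97M-V/def2-TZVP//B3LYP-D3(BJ)/def2-SVP in the gas phase.

The standard state of a free energy for dissolved species is a fixed molar concentration of each species, where a gas takes a fixed pressure. On this footing the calculation finds a barrier that comes to 32.5 kcal/mol in free energy (harmonic, 1 M) above the separated molecules at ωB97M-V/def2-TZVP//B3LYP-D3(BJ)/def2-SVP in the gas phase. Another treatment of the low modes yields a barrier that comes to 32.8 kcal/mol in free energy (low modes after Grimme, 1 M) above the separated molecules at ωB97M-V/def2-TZVP//B3LYP-D3(BJ)/def2-SVP in the gas phase.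

The level of theory is the next thing to vary. Keeping the structures of the saddle point and of the minima on both sides as B3LYP-D3(BJ)/def2-SVP gave them, the barrier in electronic energy above the separated molecules in the gas phase is 15.3 kcal/mol at B3LYP-D3(BJ)/def2-SVP, 22.6 kcal/mol at B3LYP/6-31G(d), 19.5 kcal/mol at B3LYP-D3(BJ)/def2-TZVP, 11.7 kcal/mol at PBE0-D3(BJ)/def2-SVP and 17.8 kcal/mol at ωB97M-V/def2-TZVP.

At B3LYP-D3(BJ)/def2-SVP, in electronic energy, the SMD (solvation model based on density) continuum model of acetonitrile in place of the gas phase moves the barrier, counted from the separated molecules, by 0.1 kcal/mol: the two values count as about the same. At B3LYP-D3(BJ)/def2-SVP, in electronic energy, the SMD (solvation model based on density) continuum model of toluene in place of the gas phase moves the barrier, counted from the separated molecules, by 0.3 kcal/mol: the two values count as about the same.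

The path ends with a reaction energy that comes to -1.7 kcal/mol in electronic energy between the minima at the two ends of the path at ωB97M-V/def2-TZVP//B3LYP-D3(BJ)/def2-SVP in the gas phase. The separated molecules give a reaction energy that comes to -6.3 kcal/mol in electronic energy between the separate, relaxed molecules of the two sides at ωB97M-V/def2-TZVP//B3LYP-D3(BJ)/def2-SVP in the gas phase. The blind forecast of -6.0 kcal/mol for the reaction energy in electronic energy between the separate, relaxed molecules of the two sides at ωB97M-V/def2-TZVP//B3LYP-D3(BJ)/def2-SVP in the gas phase turned out 0.3 kcal/mol too high, which counts as a hit.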